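A pyridine ring and an amino group sit on the cyclohexane ring that moves in this amide: `[NH2:4][C@H:1]1[CH2:2][CH2:8][CH2:5][C@H:7]([CH2:3]1)[c:6]1ccncc1NC(c1c(N)ccc(n1)C1CCCCC1)=O`. Pyridine carbon C6 is bonded to ring carbon C7, nitrogen N4 is bonded to ring carbon C1, and C3 lies between those two ring carbons. The pyridine carbon next to C6 carries the amide nitrogen, and beyond the amide carbonyl lie an aminopyridine and a second cyclohexane ring, both outside the moving part. The moving atoms run C7-C5-C8-C2-C1-C3 and return to C7. The step is a cyclohexane ring passing out of its chair. Start and end are drawn alike, with no bond formed or broken. The source of both energies and geometries is a neural network potential named OrbMol v2. C6 on C7 is equatorial and N4 on C1 is equatorial in the starting chair.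

The forecaster, given only the drawing and the motion, took the start for a clean, low-strain chair, with the cis pair on C7 and C1 free of axial crowding. It reasoned that leaving this chair cost about what bare cyclohexane pays, namely torsional strain at a half-chair-like crest where much of the ring approaches coplanarity. The amino group looked too small to add much, as it could stay pseudo-equatorial along the path. The aryl group on C7 was the main worry, for its ortho amide arm could rub against ring hydrogens if the crest flattened the ring near that carbon, yet the forecaster judged that the path could place the flattened section elsewhere or let the aryl turn a little, and it added only a token amount. In the twist-boat, it reasoned, a cis pair with one carbon between them could sit in pseudo-equatorial positions without a flagpole contact, which put the product near the gap of the parent ring. A weak contact of the amine with the amide hydrogen or the pyridine edge seemed too distant to earn more than a tiny offset, and the remote cyclohexyl and aminopyridine portion was treated as a spectator.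

A chair stands at the start and a twist-boat at the end. The potential approximates ωB97M-V/def2-TZVPD. The total pucker of the ring reads 0.60 Å at the transition state, against 0.58 Å in the chair and 0.80 Å in the twist-boat. What does this departure cost, and how well did the forecast judge it? Counting starts at the starting minimum, with gas-phase electronic energy. This step carries a 10.2 kcal/mol barrier. The path started from a single initial conformer. On the barrier the forecaster offered 10.8 kcal/mol, which is 0.6 kcal/mol too high. Counted from the start, the final form is 5.7 kcal/mol higher. The forecast of 5.6 kcal/mol for end minus start came out 0.1 kcal/mol too low. The profile also gives 4.5 kcal/mol for the reverse step. The step stops short of the inverted chair, which was not computed.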